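How close can someone get to the barrier and the transition state of this ring closure from the structures alone?

Let us begin with what the forecaster could see, and what not. It could see the structures, the bonds that change, the level and the medium, and it could see nothing of the calculation's numbers. So let us read the drawing as it did. On the left stand two molecules. Partner A is `O=[C:7]=[CH:5]F`, which bears C5 and C7, and partner B is `[O:9]=[CH:2]CC1CCCC1`, which bears C2 and O9. On the right stands the product, `O=[C:7]1[O:9][C@@H:2](CC2CCCC2)[C@@H:5]1F`. That product is drawn with a four-membered ring. Two bonds form, C5-C2 and C7-O9, and C5-C7 and C2-O9 each drop to a single bond. The fluorine sits on C5, and the cyclopentylmethyl group sits on C2.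

Now follow the reasoning. The forecaster reasoned that the fluorine on C5 would make C7 strongly electrophilic. O9 was expected to be a good lone-pair donor toward C7. It reasoned that C7-O9 should therefore be fairly short at the transition state. The forecaster expected C5-C2 to stay long because it took both carbons to be electrophilic in character, which is a mistake, since C5 is the ketene's nucleophilic carbon. It reasoned that the barrier would carry the cost of a twisted approach of the partners, and that O9 would have to give up its carbonyl character. The forecaster concluded that one bond advanced and one still distant should place the transition state midway between reactant and product.

Now let us turn to the calculation, beginning with the geometry. The saddle point between the two ends carries a single imaginary frequency of 311i cm-1. The optimised structure has a C5-C2 distance of 2.49 Å at the transition state. The forecast of 2.20 Å for C5-C2 came out 0.29 Å too short. The second new bond comes in with a C7-O9 distance of 1.75 Å. The forecast of 1.80 Å for C7-O9 came out 0.05 Å too long, which counts as a hit. For scale, the path continues to a C5-C2 distance of 1.54 Å at the product end of the path and a C7-O9 distance of 1.37 Å.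

Next comes the height of the climb. For the energies, what follows is electronic energy at ωB97M-V/def2-TZVP on geometries from B3LYP-D3(BJ)/def2-SVP in the gas phase wherever nothing else is named, with each barrier counted from the complex of the two partners. This ring closure has a barrier in electronic energy above the complex of the two partners at ωB97M-V/def2-TZVP//B3LYP-D3(BJ)/def2-SVP in the gas phase that comes to 17.2 kcal/mol. The blind forecast of 28.0 kcal/mol for the barrier in electronic energy above the complex of the two partners at ωB97M-V/def2-TZVP//B3LYP-D3(BJ)/def2-SVP in the gas phase came out 10.8 kcal/mol too high. Over the whole step the calculation gives a -39.3 kcal/mol reaction energy in electronic energy between the minima at the two ends of the path at ωB97M-V/def2-TZVP//B3LYP-D3(BJ)/def2-SVP in the gas phase. Among the frontier orbitals, the gap from the HOMO of partner B to the LUMO of partner A at B3LYP-D3(BJ)/def2-SVP, 4.6 eV, is smaller than the gap from the HOMO of partner A to the LUMO of partner B at B3LYP-D3(BJ)/def2-SVP, 5.9 eV.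

That leaves the look of the transition state, and for it we need one definition. Here, by bond order is meant the Wiberg bond order in the IAO basis, by charge the IAO charge, at B3LYP-D3(BJ)/def2-SVP. The two new bonds stand at C5-C2 with a bond order of 0.22 at the transition state and C7-O9 with a bond order of 0.46. The two bonds drawn double on the left stand at C5-C7 with a bond order of 1.40 and C2-O9 with a bond order of 1.50. Atom C7 carries a charge of 0.38 e on C7 at the reactant end of the path and a charge of 0.41 e on C7 at the transition state. Atom O9 carries a charge of -0.38 e on O9 at the reactant end of the path and a charge of -0.34 e on O9 at the transition state. Now we can ask how far each new bond has come. C5-C2 has made 22% of its change in bond order, and C7-O9 has made 40% of its change in bond order. The two forming bonds have made 31% of their change in bond order on average. The motion across the saddle point tells its part. C5-C2 makes up 19% of the stretching of the two forming bonds in the imaginary mode, and C7-O9 makes up 81% of the stretching of the two forming bonds in the imaginary mode. The saddle point also has a synchronicity of 0.71 at the transition state. Along the path the bonds change in one stage. The blind forecast that the transition state would be central does not hold: the transition state is early.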